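`FC(F)(F)O/[CH:9]=[CH:1]/[CH2:3][O:2][CH:7]=[CH2:8]>>FC(F)(F)O[C@H:9]([CH2:8][CH:7]=[O:2])[CH:1]=[CH2:3]`

`N#CC/[CH:9]=[CH:1]/[CH2:3][O:2][CH:7]=[CH2:8]>>N#CC[C@H:9]([CH2:8][CH:7]=[O:2])[CH:1]=[CH2:3]`

One class holds both reactions shown: taken from left to right as drawn, either one is a Claisen-type [3,3]-sigmatropic rearrangement of an allyl vinyl or allyl aryl ether, sulfide or amine.

Both the trifluoromethoxy member and the cyanomethyl member share the chain C9, C1, C3, O2, C7, C8, and the bonds that change along it are the same in each. On the left-hand side of each reaction stands one open-chain ether: O2 joins the methylene carbon C3 to C7, C7 carries a double bond to the terminal carbon C8, and C3 is bonded to C1, which carries a double bond to C9. On the right-hand side stands one open-chain aldehyde, whose branch point C9 bears a vinyl group and a methylene link to the aldehyde carbon. The right-hand side has the new bond C8-C9, and O2-C3 is lost. C7-O2 rises to a double bond, and C3-C1 rises to a double bond. C8-C7 drops to a single bond, and C1-C9 drops to a single bond. The one group changed stands on C9: a trifluoromethoxy group, bound through its oxygen, in the trifluoromethoxy member, and a cyanomethyl group, bound through its methylene carbon, in the cyanomethyl member. On the left-hand side, its carbon C9 is an end of C1-C9; on the right-hand side, C9 is also an end of C8-C9.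

The level B3LYP-D3(BJ)/def2-SVP and electronic energy are common to the four reaction energies; one definition serves both members: right-hand side less left-hand side, taken between the reactant and the product, each at its lowest located minimum; lower means more negative or less positive, and a lower member is named only where the two differ by more than 1.0 kcal/mol; the structures of reactants and products were optimised once, in the gas phase, and both media use them.

In the gas phase the reaction energy of the trifluoromethoxy member is -17.0 kcal/mol and that of the cyanomethyl member -17.5 kcal/mol, 0.5 kcal/mol from each other: no lower member is named.

For the reaction energy in a conductor-like polarizable continuum model of acetonitrile the calculation returns -18.9 kcal/mol for the trifluoromethoxy member and -17.5 kcal/mol for the cyanomethyl member; the trifluoromethoxy member's reaction energy is the lower of the two, by 1.4 kcal/mol.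

Subtracting the trifluoromethoxy member's reaction energy from the cyanomethyl member's gives the energy of a formal exchange: the cyanomethyl member's reaction forwards, the trifluoromethoxy member's backwards.

The trifluoromethoxy member's reaction energy shifts by -1.9 kcal/mol between the gas phase and the conductor-like model of acetonitrile; the cyanomethyl member's shifts by 0.0 kcal/mol; with its sign, the difference is -0.5 kcal/mol before and +1.4 kcal/mol after the change, 1.9 kcal/mol apart.

In this class, where 1,477 pairs of 1,515 reactions are counted, by size, reaction energies shift by 1.1 kcal/mol in the median and differences change by 0.5 kcal/mol; eight in ten differences change by no more than 1.1 kcal/mol; of 1,083 pairs with a lower member in the gas phase, that member is still the lower in the conductor-like model of acetonitrile in 952, the other one in none, and the call is too close in 131; the pairs counted for the class include this pair.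

For a pair of the class that was not counted, carry the difference in the gas phase over unchanged; eight times out of ten the difference in the conductor-like model of acetonitrile lies within 1.1 kcal/mol of that; the ranking is kept in 952 of 1,083 ranked pairs; single reaction energies are shifted at least twice as much, 1.1 kcal/mol against 0.5 kcal/mol in the median; the accuracy of the continuum model is not what these counts test.

Held against that rule, this pair's difference changes by 1.9 kcal/mol, outside the rule's 1.1 kcal/mol; the call is too close in the gas phase; in the conductor-like model of acetonitrile the lower reaction energy belongs to the trifluoromethoxy member.

How often such an estimate holds was counted on some computed cases of the class; for further cases it may hold less often.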